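`F[Si:7](F)(F)[CH2:5]/[CH:3]=[CH:8]/c1cccnc1>>F[Si:7](F)(F)[C@@H:8](c1cccnc1)[CH:3]=[CH2:5]`

`C[Si](C)(C)/[CH:8]=[CH:3]/[CH2:5][Si:7](F)(F)F>>C[Si](C)(C)[C@H:8]([CH:3]=[CH2:5])[Si:7](F)(F)F`

One class holds both reactions shown: taken from left to right as drawn, either one is a 1,3-silyl shift of an allylsilane.

Both reactions share one frame: a three-carbon chain C5, C3, C8 and a trifluorosilyl group with its silicon labelled Si7, and the labels name the same atoms in each. On the left-hand side, Si7 sits on the methylene end C5, while C3 and C8 are joined by a double bond. On the right-hand side, Si7 sits on C8, now a stereocentre with four different groups: hydrogen, Si7, C3 and the varied group. The chain ends in a vinyl group, with C5 as its terminal methylene.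

Bonds, for both members: Si7-C8 forms and Si7-C5 breaks. C3-C8 drops to a single bond, and C5-C3 rises to a double bond.

The one thing changed is the group on C8. In the 3-pyridyl member it is a pyridine ring, joined to C8 through a ring carbon. In the trimethylsilyl member it is a silicon with three methyl groups, joined to C8 through that silicon, so the right-hand side of this member has two silyl groups on C8. Worth remembering: on both sides the group stands directly on C8, an atom whose bonds change.

Structures are not part of the comparison: reactants and products are those optimised at B3LYP-D3(BJ)/def2-SVP for both levels; a reaction energy is, for both members, the difference between the reactant and the product, each at its lowest located minimum, left-hand side subtracted from right-hand side; two reaction energies within 1.0 kcal/mol of each other are too close to call; otherwise the more negative one is named as the lower; only the level changes; the reaction energies stay electronic and in the gas phase.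

The 3-pyridyl member has a reaction energy of 6.3 kcal/mol at M06-2X/def2-TZVP, the trimethylsilyl member one of -2.5 kcal/mol, so that the trimethylsilyl member lies 8.8 kcal/mol lower.

The reaction energies at ωB97M-V/def2-TZVP are 5.5 kcal/mol (the 3-pyridyl member) and -2.3 kcal/mol (the trimethylsilyl member); the two differ by 7.8 kcal/mol, with the trimethylsilyl member the lower.

On paper, the trimethylsilyl member's reaction forwards and the 3-pyridyl member's backwards add up to an exchange, whose energy is the trimethylsilyl member's reaction energy less the 3-pyridyl member's.

From M06-2X/def2-TZVP to ωB97M-V/def2-TZVP, -0.8 kcal/mol is the shift of the 3-pyridyl member's reaction energy and +0.2 kcal/mol that of the trimethylsilyl member's: the difference goes from -8.8 kcal/mol to -7.8 kcal/mol, a change of 1.0 kcal/mol.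

Within the class (245 counted pairs from 186 reactions), one reaction energy shifts by 0.5 kcal/mol and a pair's difference by 0.2 kcal/mol (median sizes); in eight pairs out of ten the difference changes by 0.6 kcal/mol at most; ranking is possible at M06-2X/def2-TZVP for 123 pairs: at ωB97M-V/def2-TZVP the ranking comes out the same in 99, opposite in none, too close to call in 24; that count includes this pair.

For a pair of the class that was not counted, no correction is applied: the difference at M06-2X/def2-TZVP is taken over at ωB97M-V/def2-TZVP, and eight times out of ten that misses by 0.6 kcal/mol or less; in 99 of the 123 ranked pairs the lower member stays the same; the 0.2 kcal/mol of a difference compares with 0.5 kcal/mol for a reaction energy on its own: at least double; whether either level is right in itself, these counts do not say.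

Carried over unchanged, this pair's difference would be off by 1.0 kcal/mol, outside the 0.6 kcal/mol allowed; the trimethylsilyl member stays the lower member, at M06-2X/def2-TZVP and at ωB97M-V/def2-TZVP.

How often such an estimate holds was counted on some computed cases of the class; for further cases it may hold less often.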